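`O=c1o[cH:4][cH:6][cH:9][cH:2]1.O=C[C:5](Br)=[CH2:1]`

Two bonds have to be made, C2-C5 and C4-C1, and I read them off the reaction as drawn: `O=c1o[cH:4][cH:6][cH:9][cH:2]1.O=C[C:5](Br)=[CH2:1]>>O=C[C@@:5]1(Br)[C@H:2]2C(=O)O[C@H:4]([CH:6]=[CH:9]2)[CH2:1]1`. No bond breaks outright. C2 and C4 both sit in the ring of the pyrone. C2 is bonded to the ring carbonyl carbon, and C4 to the ring oxygen. C5 carries the bromine and the aldehyde group. C1 is the methylene end. C5-C1 drops to a single bond. C2-C9 and C6-C4 drop to single bonds. C9-C6 rises to a double bond. As drawn, from left to right, this step is a Diels-Alder reaction of a 2-pyrone with an alkene.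

How high is the climb to the saddle point? Which number do I call the barrier, when one saddle point can be quoted in several kinds of energy? I take these one at a time.

Here the level is ωB97M-V/def2-TZVP//B3LYP-D3(BJ)/def2-SVP in the gas phase, energies are told in electronic energy and a barrier is measured from the separated molecules, save where something else is named. I begin with the bare electronic energy, and there the calculation has a barrier that comes to 20.8 kcal/mol above the separated molecules, in electronic energy at ωB97M-V/def2-TZVP//B3LYP-D3(BJ)/def2-SVP in the gas phase. With the zero-point term in, I write down a barrier that comes to 22.0 kcal/mol above the separated molecules, in electronic energy with zero-point energy at ωB97M-V/def2-TZVP//B3LYP-D3(BJ)/def2-SVP in the gas phase.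

The enthalpy of activation is the enthalpy of the transition state minus the enthalpy of the separated molecules. For this step I get a barrier that comes to 21.5 kcal/mol above the separated molecules, in enthalpy at ωB97M-V/def2-TZVP//B3LYP-D3(BJ)/def2-SVP in the gas phase.

My next entry is a barrier that comes to 35.4 kcal/mol above the separated molecules, in free energy (harmonic, 1 atm) at ωB97M-V/def2-TZVP//B3LYP-D3(BJ)/def2-SVP in the gas phase. I turn to the low modes and note a barrier that comes to 35.8 kcal/mol above the separated molecules, in free energy (low modes after Grimme, 1 atm) at ωB97M-V/def2-TZVP//B3LYP-D3(BJ)/def2-SVP in the gas phase. Then I take the standard state. I note a barrier that comes to 33.5 kcal/mol above the separated molecules, in free energy (harmonic, 1 M) at ωB97M-V/def2-TZVP//B3LYP-D3(BJ)/def2-SVP in the gas phase, and with the low modes treated as well I arrive at a barrier that comes to 33.9 kcal/mol above the separated molecules, in free energy (low modes after Grimme, 1 M) at ωB97M-V/def2-TZVP//B3LYP-D3(BJ)/def2-SVP in the gas phase.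

I keep the geometries fixed now and change only the method. The barrier in electronic energy above the separated molecules in the gas phase, always with the saddle point and the minima on both sides as optimised at B3LYP-D3(BJ)/def2-SVP, comes to 14.6 kcal/mol at B3LYP-D3(BJ)/def2-SVP, 14.4 kcal/mol at B3LYP-D3(BJ)/6-31G(d), 19.0 kcal/mol at B3LYP-D3(BJ)/def2-TZVP, 22.9 kcal/mol at ωB97X-D/def2-TZVP and 20.8 kcal/mol at ωB97M-V/def2-TZVP. Each one I hold against the level of the geometry itself. From B3LYP-D3(BJ)/def2-SVP to B3LYP-D3(BJ)/6-31G(d)//B3LYP-D3(BJ)/def2-SVP the barrier, counted from the separated molecules, moves by 0.2 kcal/mol: the two values count as about the same; both barriers are in electronic energy in the gas phase. Then, from B3LYP-D3(BJ)/def2-SVP to B3LYP-D3(BJ)/def2-TZVP//B3LYP-D3(BJ)/def2-SVP the barrier, counted from the separated molecules, rises by 4.4 kcal/mol; both barriers are in electronic energy in the gas phase. Then, from B3LYP-D3(BJ)/def2-SVP to ωB97X-D/def2-TZVP//B3LYP-D3(BJ)/def2-SVP the barrier, counted from the separated molecules, rises by 8.3 kcal/mol; both barriers are in electronic energy in the gas phase.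

Does a continuum around the molecules move the barrier? I try one solvent with both models. At B3LYP-D3(BJ)/def2-SVP, in electronic energy, a conductor-like polarizable continuum model of acetonitrile in place of the gas phase moves the barrier, counted from the separated molecules, by 0.3 kcal/mol: the two values count as about the same. Then, at B3LYP-D3(BJ)/def2-SVP, in electronic energy, the SMD (solvation model based on density) continuum model of acetonitrile in place of the gas phase moves the barrier, counted from the separated molecules, by 1.0 kcal/mol: the two values count as about the same. I turn to the other solvent. At B3LYP-D3(BJ)/def2-SVP, in electronic energy, a conductor-like polarizable continuum model of toluene in place of the gas phase moves the barrier, counted from the separated molecules, by 0.1 kcal/mol: the two values count as about the same. Then, at B3LYP-D3(BJ)/def2-SVP, in electronic energy, the SMD (solvation model based on density) continuum model of toluene in place of the gas phase moves the barrier, counted from the separated molecules, by 0.2 kcal/mol: the two values count as about the same.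

Where does the step lead? The step ends with a reaction energy of -16.7 kcal/mol between the minima at the two ends of the path, in electronic energy at B3LYP-D3(BJ)/def2-SVP in the gas phase. It also shows a reaction energy of -23.2 kcal/mol between the minima at the two ends of the path, in electronic energy at ωB97M-V/def2-TZVP//B3LYP-D3(BJ)/def2-SVP in the gas phase.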